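The acetyl member: `CC(=O)[N-:9]/[N+:4](C)=[N:6]/C.C/[CH:3]=[CH:7]/C>>CC(=O)[N:9]1[N:4](C)[N:6](C)[C@H:3](C)[C@H:7]1C`

The trifluoroacetyl member: `C/[N:6]=[N+:4](\C)[N-:9]C(=O)C(F)(F)F.C/[CH:3]=[CH:7]/C>>C[N:6]1[N:4](C)[N:9](C(=O)C(F)(F)F)[C@@H:7](C)[C@@H:3]1C`

The pair shown is made of two reactions of a single class: from left to right as drawn, a 1,3-dipolar cycloaddition of an azimine to an alkene each time.

The single change between the two structures is the group on N9: the acetyl member carries an acetyl group there, and the trifluoroacetyl member a trifluoroacetyl group, whose terminal carbon bears three fluorine atoms in place of the three hydrogen atoms of the acetyl methyl group. On the left-hand side of each reaction stand two molecules. One is an open-chain azimine, a chain of N9, N4 and N6 with that group on N9 and a methyl group on each of N4 and N6; it is drawn with a negative formal charge on N9, a positive formal charge on N4 and a double bond between N4 and N6. The other, the same in both members, is an open-chain alkene, with its double bond between C3 and C7 and a methyl group on each of these carbons. On the right-hand side stands one molecule, a five-membered ring of N9, N4, N6, C3 and C7, drawn without formal charges. Two bonds form, N6-C3 and N9-C7. N6-N4 drops to a single bond, and C3-C7 drops to a single bond. The changed group sits on N9 on both sides, an atom whose bonds change: its carbonyl carbon is bonded directly to N9, in the azimine and in the ring. The fluorine atoms of the trifluoroacetyl member stand on the carbon next to that carbonyl carbon.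

A difference of 1.0 kcal/mol or less is too close to call; above that, the lower reaction energy is the more negative or less positive one; the four reaction energies are electronic energies, computed at B3LYP-D3(BJ)/def2-SVP; the same structures, those optimised in the gas phase, are used in both media; right-hand side less left-hand side, taken between the separate, relaxed molecules of the two sides: that is either member's reaction energy.

In the gas phase, -44.2 kcal/mol is computed as the reaction energy of the acetyl member, -38.2 kcal/mol as that of the trifluoroacetyl member; the two differ by 6.0 kcal/mol, with the acetyl member the lower.

In a conductor-like polarizable continuum model of toluene the reaction energy of the acetyl member is -41.2 kcal/mol and that of the trifluoroacetyl member -34.9 kcal/mol; the difference comes to 6.3 kcal/mol, and the lower value belongs to the acetyl member.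

The difference, the trifluoroacetyl member's reaction energy less the acetyl member's, is what a formal exchange would cost or give: the trifluoroacetyl member's reaction forwards together with the acetyl member's backwards.

Putting the conductor-like model of toluene in place of the gas phase shifts the acetyl member's reaction energy by +3.0 kcal/mol and the trifluoroacetyl member's by +3.3 kcal/mol; the difference between the two changes by 0.3 kcal/mol, from +6.0 kcal/mol to +6.3 kcal/mol.

The count for this class covers 289 pairs built from 214 reactions: the median shift of a reaction energy is 3.3 kcal/mol in size, the median change of a difference 0.5 kcal/mol; eight in ten differences change by 0.9 kcal/mol or less; 224 pairs can be ranked in the gas phase, and in the conductor-like model of toluene the ranking is unchanged in 207, reversed in none and lost, as too close, in 17; that count includes this pair.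

If a further pair from the class is to be judged, no correction is applied: the difference in the gas phase is taken over in the conductor-like model of toluene, and eight times out of ten that misses by 0.9 kcal/mol or less; of the 224 ranked pairs the ranking survives in 207; one reaction energy alone shifts by 3.3 kcal/mol in the median, at least double the 0.5 kcal/mol of a difference; the 0.9 kcal/mol reflects how the differences scatter, not how accurate the continuum model is.

Held against that rule, this pair's difference changes by 0.3 kcal/mol, within the rule's 0.9 kcal/mol; the acetyl member stays the lower member, in the gas phase and in the conductor-like model of toluene.

How often such an estimate holds was counted on some computed cases of the class; for further cases it may hold less often.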